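`C=C[C:4](C(=O)OC)=[N+:5]=[N-:9].C[C:8]#[C:6]C=O`

Five atoms make up the ring at the saddle point of this step, C4, N5, N9, C8 and C6, and we write the reaction out on the board: `C=C[C:4](C(=O)OC)=[N+:5]=[N-:9].C[C:8]#[C:6]C=O>>C=C[C@@:4]1(C(=O)OC)[N:5]=[N:9][C:8](C)=[C:6]1C=O`. As drawn, from left to right, this step is a 1,3-dipolar cycloaddition of a diazo compound to an alkyne. C4 carries the vinyl group, the ester group and N5, and N9 is the end nitrogen of the diazo unit. On the alkyne, C8 bears the methyl group and C6 bears the aldehyde group. Two bonds form, C4-C6 and N9-C8, and a five-membered ring closes in the product. C4-N5 drops to a single bond, and C6-C8 drops from a triple to a double bond.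

We have one set of geometries to work with: the saddle point and the minima on both sides are optimised at B3LYP-D3(BJ)/def2-SVP, and every other level is a single point on those geometries. We put the same questions to each level. How high is the barrier? Which way does it shift from the number at the geometry's own level, and by how much? What is the reaction energy? Here the level is B3LYP-D3(BJ)/def2-SVP in the gas phase, energies are told in electronic energy and a barrier is measured from the separated molecules, save where something else is named.

Our starting number is a barrier of 13.9 kcal/mol at B3LYP-D3(BJ)/def2-SVP in the gas phase, in electronic energy, above the separated molecules. The whole step comes to a -42.0 kcal/mol reaction energy at B3LYP-D3(BJ)/def2-SVP in the gas phase, in electronic energy, between the separate, relaxed molecules of the two sides.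

Let us hold the functional and change the basis set. With that change we reach a barrier of 12.5 kcal/mol at B3LYP-D3(BJ)/6-31G(d)//B3LYP-D3(BJ)/def2-SVP in the gas phase, in electronic energy, above the separated molecules. From B3LYP-D3(BJ)/def2-SVP to B3LYP-D3(BJ)/6-31G(d)//B3LYP-D3(BJ)/def2-SVP the barrier, counted from the separated molecules, falls by 1.4 kcal/mol; both barriers are in electronic energy in the gas phase. The whole step now has a -44.8 kcal/mol reaction energy at B3LYP-D3(BJ)/6-31G(d)//B3LYP-D3(BJ)/def2-SVP in the gas phase, in electronic energy, between the separate, relaxed molecules of the two sides.

Next we keep this basis set and change the functional. The saddle point then carries a barrier of 16.9 kcal/mol at M06-2X/6-31G(d)//B3LYP-D3(BJ)/def2-SVP in the gas phase, in electronic energy, above the separated molecules. From B3LYP-D3(BJ)/def2-SVP to M06-2X/6-31G(d)//B3LYP-D3(BJ)/def2-SVP the barrier, counted from the separated molecules, rises by 3.0 kcal/mol; both barriers are in electronic energy in the gas phase. For the whole step this single point yields a -46.9 kcal/mol reaction energy at M06-2X/6-31G(d)//B3LYP-D3(BJ)/def2-SVP in the gas phase, in electronic energy, between the separate, relaxed molecules of the two sides.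

Now the basis set changes once more, with that functional kept. Here we find a barrier of 21.4 kcal/mol at M06-2X/def2-TZVP//B3LYP-D3(BJ)/def2-SVP in the gas phase, in electronic energy, above the separated molecules. From B3LYP-D3(BJ)/def2-SVP to M06-2X/def2-TZVP//B3LYP-D3(BJ)/def2-SVP the barrier, counted from the separated molecules, rises by 7.5 kcal/mol; both barriers are in electronic energy in the gas phase. The whole step has a -38.9 kcal/mol reaction energy at M06-2X/def2-TZVP//B3LYP-D3(BJ)/def2-SVP in the gas phase, in electronic energy, between the separate, relaxed molecules of the two sides.

One functional remains, with a basis set of its own. On our geometries it yields a barrier of 20.3 kcal/mol at ωB97X-D/6-311+G(d,p)//B3LYP-D3(BJ)/def2-SVP in the gas phase, in electronic energy, above the separated molecules. From B3LYP-D3(BJ)/def2-SVP to ωB97X-D/6-311+G(d,p)//B3LYP-D3(BJ)/def2-SVP the barrier, counted from the separated molecules, rises by 6.4 kcal/mol; both barriers are in electronic energy in the gas phase. For the whole step we write down a -44.7 kcal/mol reaction energy at ωB97X-D/6-311+G(d,p)//B3LYP-D3(BJ)/def2-SVP in the gas phase, in electronic energy, between the separate, relaxed molecules of the two sides.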